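The forecaster thought of a pericyclic shift, with the allyl cyanate going over to the allyl isocyanate through a cyclic transition state.

The starting material is `[N:3]#[C:4][O:9][CH2:2]/[CH:6]=[CH:8]\c1ccccc1`, and the product is `[CH2:2]=[CH:6][C@@H:8]([N:3]=[C:4]=[O:9])c1ccccc1`. In the starting material a phenyl ring is bonded to C8, C8 is double-bonded to C6, and C6 is joined to C2, with the phenyl ring and C2 drawn on the same side of the double bond. C2 carries O9, and O9 carries the cyano group, in which C4 is triple-bonded to N3. In the product N3 is bonded to C8, C4 stands between N3 and O9, and the far end of the chain is a plain vinyl group made of C6 and C2. So the new bond N3-C8 forms and O9-C2 breaks. C2-C6 rises to a double bond while C6-C8 drops to a single bond. C4-O9 rises to a double bond and N3-C4 drops to a double bond. Six atoms take part, N3, C4, O9, C2, C6 and C8, and they form a ring at the transition state. C8 ends up carrying four different groups: a hydrogen, the phenyl ring, N3 and C6.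

The forecaster reasoned that this shift should come easily. It argued that the isocyanate product would be strongly stabilized and that the cyanate oxygen would be a good partner to leave the cyclic array. The forecaster thought the phenyl group on C8 would help by stabilizing charge separation in the ring of six atoms. The forecaster inferred a figure for the barrier from these points. The forecaster pictured O9-C2 stretched at the transition state, with N3-C8 still long. It inferred a figure for each of these two distances. The forecaster judged that the energy given off on the way to the isocyanate should pull the geometry toward the starting side, and that the stretched O9-C2 should pull it the other way. The forecaster concluded that the transition state would be central.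

Now to the calculation. Its transition state has a single imaginary frequency of 251i cm-1. The path has a single stage.

How far have the two ends of the shift moved by that point? Take the bond that breaks. The path opens with O9-C2 at 1.47 Å at the reactant end of the path. The optimised structure of the transition state has O9-C2 at 2.05 Å at the transition state. The forecast of 2.00 Å for O9-C2 came out 0.05 Å too short, which counts as a hit.

Now the bond that forms. The same structure has N3-C8 at 2.57 Å. The forecast of 2.30 Å for N3-C8 came out 0.27 Å too short. The finished bond stands with N3-C8 at 1.44 Å at the product end of the path.

A second yardstick comes in here: by bond order is meant the Wiberg bond order in the IAO basis, by charge the IAO charge, at B3LYP-D3(BJ)/def2-SVP. The pair that forms and breaks has an N3-C8 bond order of 0.13 at the transition state and an O9-C2 bond order of 0.33. Around the rest of the ring, the cyanate part has a C4-O9 bond order of 1.50 and an N3-C4 bond order of 2.41. The allyl part has a C2-C6 bond order of 1.42 and a C6-C8 bond order of 1.51.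

What about the motion that carries the molecule across the top? Of the stretching of the two forming and breaking bonds in the imaginary mode, O9-C2 makes up 67%, and of the stretching of the two forming and breaking bonds in the imaginary mode, N3-C8 makes up 33%. Along the path O9-C2 changes before N3-C8.

How far have the bonds come at the top of the path? N3-C8 has made 14% of its change in bond order at the transition state, and O9-C2 has made 61% of its change in bond order. The two forming and breaking bonds have made 38% of their change in bond order on average. The blind forecast that the transition state would be central does not hold: the saddle point is early.

That leaves the energy. The level is PBE0-D3(BJ)/def2-TZVP//B3LYP-D3(BJ)/def2-SVP in the gas phase and the energies are given in electronic energy, unless something else is named; a barrier is counted from the reactant at its lowest located minimum. The balance of the whole shift is a reaction energy of -27.4 kcal/mol in electronic energy between the separate, relaxed molecules of the two sides at PBE0-D3(BJ)/def2-TZVP//B3LYP-D3(BJ)/def2-SVP in the gas phase.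

How does a surrounding medium touch the climb? Going from the gas phase to a conductor-like polarizable continuum model of toluene at B3LYP-D3(BJ)/def2-SVP, in electronic energy, moves the barrier, counted from the reactant at its lowest located minimum, by 1.0 kcal/mol, which counts as about the same. Next, going from the gas phase to the SMD (solvation model based on density) continuum model of toluene at B3LYP-D3(BJ)/def2-SVP, in electronic energy, lowers the barrier, counted from the reactant at its lowest located minimum, by 1.1 kcal/mol. For the other medium, going from the gas phase to a conductor-like polarizable continuum model of acetonitrile at B3LYP-D3(BJ)/def2-SVP, in electronic energy, lowers the barrier, counted from the reactant at its lowest located minimum, by 1.9 kcal/mol. With its second model, going from the gas phase to the SMD (solvation model based on density) continuum model of acetonitrile at B3LYP-D3(BJ)/def2-SVP, in electronic energy, lowers the barrier, counted from the reactant at its lowest located minimum, by 2.0 kcal/mol.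

Last comes the climb itself. Keeping the structures of the saddle point and of the minima on both sides as B3LYP-D3(BJ)/def2-SVP gave them, the barrier in electronic energy above the reactant at its lowest located minimum in the gas phase is 14.5 kcal/mol at B3LYP-D3(BJ)/def2-SVP, 13.3 kcal/mol at B3LYP-D3(BJ)/6-31G(d), 12.2 kcal/mol at B3LYP-D3(BJ)/def2-TZVP, 21.3 kcal/mol at M06-2X/6-311+G(d,p) and 16.1 kcal/mol at PBE0-D3(BJ)/def2-TZVP. The blind forecast of 23.0 kcal/mol for the barrier in electronic energy above the reactant at its lowest located minimum at PBE0-D3(BJ)/def2-TZVP//B3LYP-D3(BJ)/def2-SVP in the gas phase came out 6.9 kcal/mol too high.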